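Begin with the ring at the reactant end, all bonds intact. The reactant `C[CH:2]1[NH:1][N:3](O)[CH:8](C)[CH2:4]1` is a saturated ring of five atoms: N1 and N3 are neighbours, N3 bears a hydroxyl group, C2 and C8 each bear a methyl group, and the methylene C4 joins C2 to C8. The products are `C[CH-:2]/[NH+:1]=[N:3]/O` and `C[CH:8]=[CH2:4]`. Reading one drawing against the other, two ring bonds break. C2-C4 breaks, and C8-N3 breaks. What stays joined is the chain from C2 over N1 to N3 in one fragment, and C8 with C4 in the other. In the drawings C8-C4 rises to a double bond, which gives propene, and N3-N1 rises to a double bond in the fragment that carries a formal negative charge on C2 and a formal positive charge on N1. The reacting atoms form a ring of five atoms at the transition state.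

A sceptic has to ask what the drawings leave open. How stretched are the two breaking bonds at the start of the stretch in which the bonds change, and what has it cost to get there? Where on that stretch does the transition state lie? How high is it? Does the path pause anywhere? And what remains of the two bonds at the end of the stretch?

Two conventions must be fixed, or the answers mean nothing. On bonding, the bond orders are of Wiberg's kind, in the IAO basis and the charges are IAO charges. On energy, what follows is electronic energy at B3LYP-D3(BJ)/def2-SVP in the gas phase wherever nothing else is named, with each barrier counted from the minimum at the reactant end of the path.

Now the starting point of the stretch, where the thing to look at is the length of each of the two breaking ring bonds: at 1% of the stretch of the path in which the bonds change the electronic energy at B3LYP-D3(BJ)/def2-SVP in the gas phase is 9.4 kcal/mol above the minimum at the reactant end of the path, with C2-C4 at 1.58 Å (bond order 0.95), C8-N3 at 1.66 Å (0.87).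

The next thing to know is where each bond passes the midpoint of its own change. For the carbon-carbon bond, C2-C4 reaches half of its change at 52% of the stretch of the path in which the bonds change. For the carbon-nitrogen bond, C8-N3 reaches half of its change at 45% of that stretch.

Then the summit has to be located. Here the transition state comes at 63% of that stretch, and judged by how far the bond changes have come, the transition state is late. Is there a resting place on the way? As the calculation has it, the path runs in one stage.

How high is the summit? The path itself has a barrier in electronic energy above the minimum at the reactant end of the path at B3LYP-D3(BJ)/def2-SVP in the gas phase that comes to 46.2 kcal/mol. On the same geometries, the second treatment yields a barrier in electronic energy above the minimum at the reactant end of the path at ωB97M-V/def2-TZVP//B3LYP-D3(BJ)/def2-SVP in the gas phase that comes to 58.2 kcal/mol.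

One question is left: what do the two fragments still share once the changes have run their course, and where does the energy stand there? Look again at the same two distances: at 99% of the stretch of the path in which the bonds change the electronic energy at B3LYP-D3(BJ)/def2-SVP in the gas phase is 41.9 kcal/mol above the minimum at the reactant end of the path, with C2-C4 at 2.72 Å (bond order 0.08), C8-N3 at 2.74 Å (0.07).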